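The ring of atoms in which the bonds change can be traced in `CC(C)/[CH:7]=[S+:3]/[O-:9].C/[CH:4]=[CH:6]\C(F)(F)F>>CC(C)[C@H:7]1[S:3][O:9][C@@H:4](C)[C@H:6]1C(F)(F)F`: from C7 to S3, from S3 to O9, across to C4, from C4 to C6, and across again to C7. The step drawn here, read from left to right, is a 1,3-dipolar cycloaddition of a sulfine (a thiocarbonyl oxide) to an alkene. The sulfine `CC(C)/[CH:7]=[S+:3]/[O-:9]` brings three of these atoms as an open chain: C7 is doubly bonded to S3, S3 is singly bonded to O9, and the drawing places a formal positive charge on S3 and a formal negative charge on O9. C7 is the carbon end of this chain; it carries one hydrogen and an isopropyl group, joined through that group's central carbon. S3 and O9 carry no further substituent. The alkene `C/[CH:4]=[CH:6]\C(F)(F)F` brings the other two atoms, C4 and C6, joined by a double bond. C4 carries one hydrogen and a methyl group. C6 carries one hydrogen and a trifluoromethyl group, whose carbon bears three fluorine atoms and stands directly on C6. The double bond is drawn cis, with the methyl and trifluoromethyl groups on the same side of C4-C6. The two alkene carbons carry different groups, and the labels say which end goes where: C6, with the trifluoromethyl group, meets C7, and C4, with the methyl group, meets O9. Two bonds form, C7-C6 and O9-C4. C7-S3 drops to a single bond, and C6-C4 drops to a single bond. S3-O9 is drawn as a single bond on both sides of the arrow. The formal charges are gone from the drawing of the product `CC(C)[C@H:7]1[S:3][O:9][C@@H:4](C)[C@H:6]1C(F)(F)F`, in which S3 has two single bonds, to C7 and to O9. The product holds a saturated five-membered ring in which sulfur and oxygen are neighbours. In this ring the isopropyl group stands on C7, next to sulfur; the methyl group stands on C4, next to oxygen; and the trifluoromethyl group stands on C6, between C7 and C4. These three ring carbons are drawn as stereocentres, and each keeps one hydrogen. At the saddle point the reacting atoms form a ring of five atoms, and the arrangement is endo. Counted from the complex of the two partners, the energies are electronic, at B3LYP-D3(BJ)/def2-SVP in the gas phase; how far a bond has come is measured by the share made of its change in Wiberg bond order from end to end of the path. This step's barrier is 14.6 kcal/mol and its reaction energy -30.6 kcal/mol. The saddle point has C7-C6 at 2.30 Å (bond order 0.36) and O9-C4 at 2.05 Å (bond order 0.36). 37%: so far, on the mean, the two forming bonds have come at the saddle point; over 299 steps of the class, computed alike, the median is 37%, and the middle eight tenths run from 33% to 39%: this step lies inside that span. Up to a reaction energy of -30.6 kcal/mol, their median, these steps make up the more downhill half, with saddle points at a median of 36%; the other half at 38%: in this class the bonds have come less far at the saddle points of the more downhill steps; this step is of the more downhill half. Three classes, computed alike and ordered by their median reaction energies, each with that median and, behind it, the median of how far the bonds have come at its saddle points: 120 steps of the kind a 1,3-dipolar cycloaddition of an azomethine imine to an alkene: -37.5 kcal/mol, 31%; this step's own class, 299 steps: -30.6 kcal/mol, 37%; 158 steps of the kind a loss of carbon monoxide from a furan-2,3-dione to an alpha-oxoketene: +18.8 kcal/mol, 69%. On a next step of this step's class allow for 4 points to either side of the class's median: eight of ten or more of its steps lie within that; less far the more downhill that next step is. The def2-SVP basis is too small for the bonds of oxidised sulfur. With the geometries unchanged, a better level, ωB97M-V/def2-TZVP, gives this step a barrier of 22.9 kcal/mol and a reaction energy of -25.1 kcal/mol. At ωB97M-V/def2-TZVP the median reaction energy for this step's class would be about -27 kcal/mol in place of -30.6 kcal/mol.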